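Which bonds have to be made and broken in `CC(=O)c1ccc([C:8](=[O:7])[CH:1]=[C:2]=[O:4])cc1.[CH2:3]=[O:5]>>CC(=O)c1ccc([C:8]2=[CH:1][C:2](=[O:4])[O:5][CH2:3][O:7]2)cc1`? O7-C3 and C2-O5 have to be made, and no bond is lost outright. O7-C3 joins the ketone oxygen of the first reactant to the carbon of formaldehyde. C2-O5 joins the central ketene carbon to the oxygen of formaldehyde.

What happens to the double bonds already present? In `CC(=O)c1ccc([C:8](=[O:7])[CH:1]=[C:2]=[O:4])cc1` the atoms run in a line: O7 is double-bonded to C8, C8 is single-bonded to C1, C1 is double-bonded to C2, and C2 is double-bonded to O4. In the product O7-C8 drops to a single bond, C8-C1 rises to a double bond, and C1-C2 drops to a single bond. C2-O4 is drawn as a double bond on both sides. In `[CH2:3]=[O:5]` the only double bond is C3-O5, which drops to a single bond.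

What ring do these changes close? The product `CC(=O)c1ccc([C:8]2=[CH:1][C:2](=[O:4])[O:5][CH2:3][O:7]2)cc1` holds a six-membered ring of four carbons and two oxygens. Going round it gives C8, C1, C2, O5, C3, O7 and back to C8. O4 stays outside the ring as the carbonyl oxygen on C2. C1 keeps its hydrogen and C8 keeps its aryl group, and C3 keeps its two hydrogens as a methylene between O5 and O7.

Does the rest of the molecule take part? The acetyl group across the aryl ring from C8 is drawn unchanged on both sides, and it carries neither new bond.

These changes belong to one step with one saddle point. How high does it stand?

Each number in a solvent rests on single points at the gas-phase geometries, in electronic energy at B3LYP-D3(BJ)/def2-SVP, and is set against the gas phase; the barrier is counted from the complex of the two partners; up to 0.5 kcal/mol counts as about the same.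

In the calculation the step has a barrier of 4.6 kcal/mol in the gas phase.

The conductor-like model raises the barrier by 1.0 kcal/mol in acetonitrile and raises it by 0.6 kcal/mol in toluene.

SMD raises the barrier by 0.6 kcal/mol in acetonitrile and raises it by 0.3 kcal/mol in toluene: the second counts as about the same as in the gas phase.

The conductor-like model and SMD lie within 0.5 kcal/mol of each other in the barrier, for each solvent.

The charges are IAO charges.

The labelled atoms are, as drawn, the ketene atoms C1, C2 and O4, the ketone atoms C8 and O7, and the formaldehyde atoms C3 and O5; at them O7-C3 and C2-O5 form, C8-C1 rises to a double bond, and O7-C8, C1-C2 and C3-O5 each drop to a single bond.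

At the transition state the labelled atoms bear about as much charge, signs aside, as at the reactant end of the path.

Of every 100 steps computed alike whose labelled atoms bear about as much charge, signs aside, at the transition state, acetonitrile in the conductor-like model lowers the barrier in 47, leaves it about the same in 35 and raises it in 18: this step is one of the 18 with the higher barrier; in SMD acetonitrile raises this step's barrier.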